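`[CH3:1][OH:6].COC[C:2](C1CCCC1)=[O:8]`

Reading the groups at the reacting atoms: C2 is a ketone carbon, double-bonded to O8, and it carries a cyclopentyl ring and a methoxymethyl arm, in `COC[C:2](C1CCCC1)=[O:8]`. C1 is the carbon of methanol, `[CH3:1][OH:6]`, with three hydrogens on it, one of them H1, and O6 as its single heavy neighbour; O6 carries H6. The whole reaction as drawn is `[CH3:1][OH:6].COC[C:2](C1CCCC1)=[O:8]>>[CH2:1]=[O:6].COC[C@@H:2](C1CCCC1)[OH:8]`. The step drawn here, read from left to right, is an uncatalysed transfer of two hydrogens from an alcohol to a carbonyl group.

Here the alcohol is methanol and the carbonyl group belongs to the ketone. Methanol gives up two hydrogens: H1 from its carbon and H6 from its oxygen. The ketone receives them at the two ends of its carbonyl group, H1 at C2 and H6 at O8. H1-C2 forms and H6-O8 forms. H1-C1 breaks and O6-H6 breaks. C1-O6 rises to a double bond, and C2-O8 drops to a single bond. The other two hydrogens on C1 stay where they are. At C2, the arm is attached through its methylene carbon, and the methoxy oxygen sits on the far side of that carbon. The cyclopentyl ring has five carbons, all saturated, and none of them bears a substituent beyond its link to the ketone carbon. Both reactants and both products are neutral, and no other molecule is drawn. New on the product side are formaldehyde, `[CH2:1]=[O:6]`, and the secondary alcohol `COC[C@@H:2](C1CCCC1)[OH:8]`, in which C2 now bears the former H1 and a hydroxyl group beside the ring and the arm, with one defined configuration drawn at that centre.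

The geometries come from B3LYP-D3(BJ)/def2-SVP; the barriers, electronic energies in the gas phase, count from the separated molecules. 20.7 kcal/mol at B3LYP-D3(BJ)/def2-SVP, 30.0 kcal/mol at ωB97M-V/def2-TZVP: this step's barrier moves by +9.3 kcal/mol between the two. Over 123 steps of the class, computed alike, that change has a median of +9.2 kcal/mol; its middle eight tenths run from +8.6 kcal/mol to +10.0 kcal/mol: this step lies inside that span. For a next step of this class computed alike: add the class's median to the barrier at B3LYP-D3(BJ)/def2-SVP and allow for 0.8 kcal/mol: in eight of ten or more of these steps the sum lay that near the barrier at ωB97M-V/def2-TZVP. On this step itself 20.7 kcal/mol with the median added gives 29.9 kcal/mol, 0.1 kcal/mol from the 30.0 kcal/mol at ωB97M-V/def2-TZVP: within that allowance; without the median added the miss is 9.3 kcal/mol; this step is itself among the 123 steps counted.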